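The bonds to make in `C/[N:5]=[N+:7](\C)[N-:8]C1CC1.C[C:6]#[C:3]Br>>C[N:5]1[N:7](C)[N:8](C2CC2)[C:3](Br)=[C:6]1C` are N5-C6, which forms at one end of the chain, and N8-C3, which forms at the other end in the same step. The N5-N7 double bond drops to a single bond, and the C6-C3 triple bond drops to a double bond. No atom or group leaves: everything drawn on the left stands again on the right, and nothing breaks away.

One partner is `C/[N:5]=[N+:7](\C)[N-:8]C1CC1`. It is an open chain of three nitrogens, with N7 in the middle and N5 and N8 at the ends. As drawn, N7 carries a formal plus charge and N8 a formal minus charge, and the molecule as a whole is neutral. Each nitrogen has one carbon group: N5 carries a methyl group, N7 carries a methyl group, and N8 carries a cyclopropyl group, joined through one carbon of that ring.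

The other partner is `C[C:6]#[C:3]Br`. It is a molecule built around a triple bond. C3 carries a bromine atom and C6 carries a methyl group, and neither of these two carbons has a hydrogen on it.

The product is `C[C:6]1=[C:3](Br)[N:8](C2CC2)[N:7](C)[N:5]1C`, a five-membered ring of three nitrogens and two carbons, with no formal charges drawn. Every ring atom keeps the group it came in with. Going round the ring, N5 with its methyl group stands next to C6 with its methyl group, and C3 with its bromine stands next to N8 with its cyclopropyl group. N7 with its methyl group stands between N5 and N8. The one double bond drawn in the ring lies between the two carbons, and the bromine stays on that double bond. The cyclopropyl ring comes through as drawn, attached to N8 by the same carbon.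

For this reaction's class there is a card, counted over 36 reactions that we computed ourselves; as drawn, each is a 1,3-dipolar cycloaddition of an azimine to an alkyne, and each has a path that joins its two ends; all of them pair an azimine with a disubstituted alkyne or ethyne; the card was counted without this reaction, of which the same holds. Energies are electronic energies at ωB97M-V/def2-TZVP//B3LYP-D3(BJ)/def2-SVP in the gas phase; a barrier counts from the separated molecules. On the card the middle eight tenths of the barriers run from 8.0 kcal/mol to 21.5 kcal/mol, around a median of 13.7 kcal/mol: that median is the estimate for this reaction. The card's test on itself: each member is left out in turn and given the median of the others; the mean absolute error is 3.5 kcal/mol, and 53% of the estimates lie within two kcal/mol. This reaction's barrier from the calculation itself is 16.1 kcal/mol. This barrier lies inside the span in which eight of ten of the card's barriers lie. The estimate came out 2.4 kcal/mol too low, a miss smaller than the card's mean error of 3.5 kcal/mol. At the saddle point, N5-C6: between 2.08 Å and 2.20 Å in eight of ten of the card's reactions, 2.16 Å in their median, which is the estimate, 2.19 Å in the calculation, 0.03 Å apart; N8-C3: between 2.12 Å and 2.22 Å in eight of ten of the card's reactions, 2.19 Å in their median, which is the estimate, 2.19 Å in the calculation, 0.00 Å apart. Estimate and calculation alike have the two forming bonds equally long to within 0.03 Å. As judged by how far its bonds have changed, the saddle point is early.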